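In `COC(=O)c1ccc(/[N:8]=[CH:7]/[CH:3]=[CH:5]\[CH3:2])cc1>>COC(=O)c1ccc([NH:8]/[CH:7]=[CH:3]\[CH:5]=[CH2:2])cc1` the bond H2-N8 has to be made and the bond H2-C2 has to be broken.

As drawn, from left to right, this step is a [1,5] sigmatropic shift of hydrogen from a methyl group, cis to the imine carbon and facing the lone pair of nitrogen, to the nitrogen of a 1-azadiene, giving a dienamine.

How are the two ends of the reacting chain linked? The chain from N8 runs through C7, C3 and C5 to C2. H2 stands on one end of it in the reactant and on the other end in the product.

What does the reactant carry at its reacting atoms? C2 is the methyl carbon: it bears H2 and two further hydrogens, and its remaining bond runs to C5. C5 and C3 each bear one hydrogen and share a double bond, and C2 and C7 stand cis across it. C7 bears one hydrogen, and it is joined to C3 by a single bond and to N8 by a double bond. N8 bears no hydrogen. Its other substituent is a benzene ring, which carries a methyl ester group para to N8. Across the double bond from N8 to C7, that ring and C3 stand trans.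

Which bonds of the chain change their drawn order? C7-N8 drops to a single bond. C3-C7 rises to a double bond. C5-C3 drops to a single bond. C2-C5 rises to a double bond.

What is new in the product? N8 now bears the former H2, C7 and the benzene ring, and C2 is a methylene end with two hydrogens. N8 and C5 stand cis across the new double bond C3-C7.

The two barriers told here count from the reactant at its lowest located minimum; in this class one molecule passes through the saddle point; all at B3LYP-D3(BJ)/def2-SVP, geometries and harmonic frequencies too, as an ideal gas at 298.15 K and 1 atm.

The Gibbs free energy of activation is the electronic barrier plus the changes in zero-point energy and thermal enthalpy, plus the entropy term, which is minus the temperature times the change in entropy.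

This step's barrier goes from 25.8 kcal/mol in electronic energy to 24.2 kcal/mol in free energy: by -1.6 kcal/mol.

193 steps counted for the class: a median correction of -1.8 kcal/mol, four in five between -2.2 kcal/mol and -1.2 kcal/mol; this step's correction lies inside that range.

Expect a further step's barrier in free energy to be its electronic barrier less 1.8 kcal/mol, with a margin of 0.6 kcal/mol, as in at least four of five counted steps of the class.

Applied here the rule yields 24.0 kcal/mol, the calculation 24.2 kcal/mol; that leaves 0.2 kcal/mol, which is inside the margin.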